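Start with the bonds, on this alkyl nickel complex: `[Ni:5]([CH2:4][CH2:3]c1cccc(c1N1C(=S)N(CC)[C@@H](c2ccccc2)C1=O)Cl)(<-[P:6](C)(C)C)[Cl:1]>>[NiH:5]<-1([Cl:1])(<-[CH2:4]=[CH:3]1c1cccc(c1N1C(N(CC)[C@@H](c2ccccc2)C1=O)=S)Cl)<-[P:6](C)(C)C`. As drawn, Ni5-H3 forms while C3-H3 breaks; C3 joins Ni5 as part of the bound alkene. As drawn, the step is a beta-hydride elimination at nickel. An arrow in the drawing marks a ligand atom that lends electrons to the metal, and arrows from neighbouring carbons stand for one side-on hold. Structures and energies stem from the neural network potential OrbMol v2. What sits on the metal? At the start Ni5 carries trimethylphosphine and chloride. The alkyl chain is bonded to the metal through C4, and from C4 it runs to C3, which bears an aryl ring. That aryl ring carries a chloro group and, on the carbon between the chloro carbon and the carbon bonded to C3, a nitrogen of another ring. This other ring holds a thiocarbonyl, a carbonyl, an ethyl group on its second nitrogen and a phenyl group on its stereocentre. Both rings stay intact through the step, and the action belongs to C4, C3, H3 and the metal.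

What does the start hold that the drawing omits? The drawing omits it, but at the start H3 and C3 are already held by Ni5, an agostic contact. Which partners lie opposite each other on the metal? On Ni5, C4 lies opposite P6 at the start and the former H3 opposite Cl1 at the end, and no rearranged form was examined. How does the shape go from one point to the next? At the outset C3-H3 is 1.22 Å, and at the outset Ni5-C3 stands at 2.12 Å. Ni5-C4 goes from 1.88 Å at the outset to 2.00 Å at the top. At the top Ni5-H3 comes to 1.45 Å; it is 1.63 Å at the outset and 1.44 Å at the finish. C4-C3 moves from 1.48 Å through 1.39 Å at the top to 1.36 Å, as the chain becomes the bound alkene. At the top Ni5-P6 comes to 2.19 Å; it is 2.27 Å at the outset and 2.13 Å at the finish. Ni5-Cl1 is 2.18 Å at the outset, 2.22 Å at the top and 2.24 Å at the finish. No length is given for C3-H3 at the saddle, where the method is less certain.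

Now the cost: what does this hydrogen shift take, and what is left for the way back? OrbMol v2 was fitted to ωB97M-V/def2-TZVPD; a small network trained at that level on like steps corrected the electronic energies. All three points were computed with paired spins, as a singlet. Energies are gas-phase electronic energy, measured from the first minimum. The step crosses an activation barrier of 2.9 kcal/mol. The barrier belongs to a single starting conformer. The end lies 1.9 kcal/mol above the start. In one direction, forward or back, the barrier is near the error of the method. Zero-point energy is not part of the electronic energies, and a hydrogen moves in this step. With zero-point energy the reverse barrier lies under one kcal/mol. Just this one step of the cycle was computed.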